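In `C[C:6](C)([OH:4])[NH:3][C:5](=O)O>>C[C:6](C)=[NH:3].O=[C:5](O)[OH:4]`, C5-O4 forms, N3-C5 breaks and C6-O4 breaks. A carbon-oxygen bond forms, a carbon-nitrogen bond breaks, a carbon-oxygen bond breaks and a carbon-nitrogen single bond becomes a double bond: this step and the other members of its class, steps that start from one molecule, taken from two public data sets and computed anew, share this pattern of bonds. The sorting looks at the changing bonds and at which of them share an atom, at nothing beyond in the molecule; the members hold up to 10 non-hydrogen atoms.

The reactant is one open-chain molecule, a carbamic acid with a substituent on nitrogen. N3 carries one hydrogen and links two carbons, C5 and C6. C5 is the carboxyl carbon: besides N3 it bears a carbonyl oxygen and a hydroxyl group. C6 bears two methyl groups, N3 and the hydroxyl oxygen O4, and has no hydrogen of its own. Read along the chain, O4, C6, N3 and C5 stand in a row, with O4 and C5 at its two ends. C5-O4, the new bond, joins those two ends. At the saddle point the reacting atoms form a ring of four atoms. With N3-C5 and C6-O4 broken, the one molecule separates into two. One product is an imine, with C6 doubly bonded to N3, which now has C6 as its only carbon. The other is carbonic acid, where C5 bears three oxygens, O4 among them.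

The two barriers are taken from the minimum at the reactant end of the path; one level serves throughout, B3LYP-D3(BJ)/def2-SVP in the gas phase, for geometries and harmonic frequencies too; in this class one molecule passes through the saddle point. No vibration is ever at rest; what all of them keep at absolute zero is the zero-point energy, and its change enters the barrier. This step's barrier: 64.8 kcal/mol in electronic energy, 62.3 kcal/mol with zero-point energy; the correction is -2.5 kcal/mol. 134 steps of the class are counted: their median correction is -3.2 kcal/mol, and four of five run from -4.0 kcal/mol to -2.3 kcal/mol; this step's correction lies inside that range. For a further step of the class: its electronic barrier less 3.2 kcal/mol, margin 0.9 kcal/mol: enough in at least four of five counted steps. What the median correction gives here, 61.6 kcal/mol, misses the computed 62.3 kcal/mol by 0.7 kcal/mol: inside the margin.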